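Student: How high is the barrier when the oxygen end of the isocyanate in `C/[CH:7]=[C:2](\N)[N:3]=[C:1]=[O:4]` closes onto the alkene carbon, and what does the transition state look like?

Tutor: Let us begin where a forecaster who saw only the structures began. The forecaster thought at once that the two atoms to be joined were an awkward pair. It reasoned that the amino group on C2 would push electron density toward C7, and it reasoned that the isocyanate oxygen O4 would itself be rich in electrons. The closure could go ahead, the forecaster argued, only if the cumulated double bonds took up the extra electrons by shifting toward the charge-separated ring. The forecaster judged that a ring with a formally anionic carbon would be poorly stabilised, so the step should cost energy overall. From that it inferred that the transition state would look like the closed ring, with the new carbon-oxygen bond expected to be already rather short. The forecaster assumed as well that the isocyanate unit would have to bend a good deal to bring O4 round, and it expected this bending to add to the climb. The barrier it guessed was that of a thermally difficult closure.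

Now read the drawing itself. In `C/[CH:7]=[C:2](\N)[N:3]=[C:1]=[O:4]` the chain runs from C7 through C2, N3 and C1 to O4. Joining its two ends gives the five-membered ring of `C[CH:7]1[O:4][C-:1]=[N+:3]=[C:2]1N`, drawn with a negative formal charge on C1 and a positive one on N3. C7-O4 forms, and no bond is broken.

The geometry of the saddle point comes next. The optimised structure carries a single imaginary frequency of 327i cm-1, and in it the closing contact appears as a C7-O4 distance of 1.99 Å at the transition state. On that length, the forecast of 1.92 Å for C7-O4 came out 0.07 Å too short, which counts as a hit. At the end of the path the ring shows a C7-O4 distance of 1.44 Å at the product end of the path.

How far along is the bond in electronic terms? A convention is needed here: charges are IAO charges and bond orders are Wiberg bond orders in the IAO basis, at B3LYP-D3(BJ)/def2-SVP. The calculation finds a C7-O4 bond order of 0.45 at the transition state, and C7-O4 stands at 47% of its change in bond order. Around the ring the saddle point has a C2-C7 bond order of 1.15 and a C2-N3 bond order of 1.35. As for where the saddle point lies along the path, the blind forecast that the transition state would be late does not hold: the saddle point is central.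

That leaves the height, and for the energies barriers are counted from the minimum at the reactant end of the path; unless something else is named they are given in electronic energy, in the gas phase, at ωB97M-V/def2-TZVP//B3LYP-D3(BJ)/def2-SVP. Between the two ends of the path there is a reaction energy of 36.7 kcal/mol in electronic energy between the minima at the two ends of the path at ωB97M-V/def2-TZVP//B3LYP-D3(BJ)/def2-SVP in the gas phase. The climb to the saddle point comes out as a 63.3 kcal/mol barrier in electronic energy above the minimum at the reactant end of the path at ωB97M-V/def2-TZVP//B3LYP-D3(BJ)/def2-SVP in the gas phase. The blind forecast of 39.0 kcal/mol for the barrier in electronic energy above the minimum at the reactant end of the path at ωB97M-V/def2-TZVP//B3LYP-D3(BJ)/def2-SVP in the gas phase came out 24.3 kcal/mol too low.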